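In `C[S:4][O:8][CH2:1][C:3]#[C:7]CC#N>>C[S@@:4](=[O:8])[C:7](CC#N)=[C:3]=[CH2:1]`, the sulfur S4 carries a methyl group and O8, and C7, one end of the alkyne, carries a methylene group bearing the cyano group. The step drawn here, read from left to right, is a [2,3]-sigmatropic rearrangement of a propargylic sulfenate to an allenyl sulfoxide. The reactant is an open chain in which S4 is singly bonded to O8, O8 to the methylene carbon C1, and C1 to C3, with C3 joined to C7 by a triple bond. The product is a sulfoxide: S4 carries the methyl group, a double bond to O8 and a single bond to C7. C7, C3 and C1 make up its allene, with C1 as an unsubstituted methylene end. S4 is drawn there as a stereocentre of defined configuration. C7-S4 forms and C1-O8 breaks. C3-C1 rises to a double bond, as does O8-S4, and C7-C3, triple in the reactant, is a double bond in the product. At the transition state the reacting atoms form a ring of five atoms. All energies are electronic energies in the gas phase; by reaction energy is meant the difference between the reactant and the product, each at its lowest located minimum; the two levels differ in how the energy is computed, not in the structures: the geometries are those of B3LYP-D3(BJ)/def2-SVP. This step's reaction energy is 1.5 kcal/mol at B3LYP-D3(BJ)/def2-SVP and -10.2 kcal/mol at B3LYP-D3(BJ)/def2-TZVP; that is a shift of -11.7 kcal/mol; the reaction energy's sign turns between the two levels. Within the class, over 89 counted steps, the median shift is -11.8 kcal/mol and eight of ten fall between -12.8 kcal/mol and -11.3 kcal/mol; this step, one of those counted, lies inside that span. For a further step of this class, the reaction energy at B3LYP-D3(BJ)/def2-TZVP is estimated as the one at B3LYP-D3(BJ)/def2-SVP less 11.8 kcal/mol, with a margin of 1.0 kcal/mol (how far that span reaches from its median); the margin tells how well the one level can stand in for the other in this class, not how accurate either is. On this step: 1.5 kcal/mol less 11.8 kcal/mol gives -10.3 kcal/mol, against -10.2 kcal/mol at B3LYP-D3(BJ)/def2-TZVP, 0.1 kcal/mol away, inside the margin.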